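`O=[N+]([O-])c1cccc(-c2cn[c:8]([N:1]=[N+:7]=[N-:6])[n:4]c2)c1`

The azide group sits on C8, a carbon of a pyrimidine ring, and C8 stands between two ring nitrogens, one of which is N4. The azide chain runs from C8 through N1 and N7 to N6: N1 is the nitrogen bonded to C8, N7 is the central nitrogen with a formal positive charge, and N6 is the terminal nitrogen with a formal negative charge. N4 carries no substituent in the reactant; its two neighbours are C8 and a ring carbon that bears a hydrogen. The other neighbour of C8 is the second ring nitrogen, which has no part in the bond changes. The pyrimidine carbon three bonds from C8 along either side of the ring bears a phenyl ring, and this phenyl ring has a nitro group at the meta position. The reactant is `[N-]=[N+]=Nc1ncc(-c2cccc([N+](=O)[O-])c2)cn1`, with the reacting atoms labelled in `O=[N+]([O-])c1cccc(-c2cn[c:8]([N:1]=[N+:7]=[N-:6])[n:4]c2)c1`.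

The whole change is a ring closure within one molecule, so the product is an isomer of the reactant: `O=[N+]([O-])c1cccc(-c2cn[c:8]([N:1]=[N+:7]=[N-:6])[n:4]c2)c1>>O=[N+]([O-])c1cccc(-c2cn[c:8]3[n:1][n:7][n:6][n:4]3c2)c1`. The terminal azide nitrogen bonds to the ring nitrogen: the N4-N6 bond forms, and in the same step C8-N1 gains double-bond character. The product is `O=[N+]([O-])c1cccc(-c2cn[c:8]3[n:1][n:7][n:6][n:4]3c2)c1`. It holds a five-membered tetrazole ring fused to the six-membered pyrimidine ring. The new ring runs through C8, N1, N7, N6 and N4, and the two rings share the bond between C8 and N4. N4 now has three ring bonds, to C8, to N6 and to its ring carbon. The formal charges of the azide group are gone from the drawn product, and the nitro group keeps its own. The nitrophenyl group stays on the same pyrimidine carbon, with its nitro group at the same meta position.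

38 reactions that we have computed ourselves make up a card of this reaction's class: each, as drawn, an azide-tetrazole ring closure, each with a path that joins its two ends; all of them start from a 2-azidopyrimidine with a group at position 5. A barrier counts from the minimum at the reactant end of the path; all energies are electronic, at ωB97M-V/def2-TZVP//B3LYP-D3(BJ)/def2-SVP in the gas phase. The card's median barrier is 24.2 kcal/mol, and eight of ten of its barriers lie between 23.9 kcal/mol and 24.5 kcal/mol. Tried on its own members, each left out in turn, the median of the others misses the calculated barrier by 0.2 kcal/mol on the mean; 100% of these estimates lie within two kcal/mol. Made without this reaction, the estimate is 24.1 kcal/mol. The barrier from the calculation itself is 24.4 kcal/mol. Among the card's barriers this one lies at the upper edge of the span that holds eight of ten. The estimate is 0.3 kcal/mol too low; this miss is about as large as the card's mean error, 0.2 kcal/mol. At the saddle point, for N4-N6 the card's middle eight tenths run from 1.93 Å to 1.94 Å, the card's estimate is 1.93 Å, the calculated length 1.93 Å. Judged by how far the bond changes have come, the transition state is early.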